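What sits on the reacting atoms in `o1c(C(=O)N([C@H](c2ccc(cc2)OC)C(=O)Nc2ccc(C(C)(C)C)cc2)C)[c:5]c(OC[CH:2]=[CH2:8])n1>>[C@@H](c1ccc(cc1)OC)(C(=O)Nc1ccc(cc1)C(C)(C)C)N(C)C(=O)c1onc2OC[C@H:2]([CH2:8])[c:5]21`? C5 is a ring carbon of the isoxazole, drawn as the radical centre. Its two ring neighbours carry the amide carbonyl group and the allyl ether oxygen. C2 is the inner alkene carbon of that allyl group, bonded to the terminal carbon C8 and to the methylene group next to the oxygen. The change drawn is an attack of an aryl radical on an allyl group that makes a five-membered ring. One bond forms, C2-C5, and C8-C2 becomes single. The product carries the radical on C8.

What could be foreseen from these structures alone? The forecaster reasoned that an aryl-type radical should be very reactive. It expected a low barrier from trading a weak alkene pi bond for a carbon-carbon sigma bond. The forecaster argued that wider exocyclic angles on a five-membered ring should splay the radical centre and the tether apart. The short tether would have to bend to bring C2 over C5, and that should raise the barrier. Freezing the allyl rotors should add a further free-energy cost. The forming bond should remain long at an early transition state.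

How far apart are the two carbons at the transition state? The optimised structure has C2-C5 of length 2.29 Å at the transition state, with C8-C2 of length 1.35 Å at the saddle. The guess of 2.22 Å for C2-C5 lay 0.07 Å too short. For comparison, the reactant has C8-C2 of length 1.33 Å in the path's first minimum, and the product has a C8-C2 length of 1.48 Å at the product end and C2-C5 measuring 1.50 Å at the path's product end.

How high does the barrier lie, then? Gas-phase free energy (low modes after Grimme, 298 K, 1 atm) is meant, measured from the starting minimum. Energies and structures are those of OrbMol v2, which is a neural network potential. The calculation yields a 2.1 kcal/mol barrier. The blind forecast of 10.5 kcal/mol for the barrier proved 8.4 kcal/mol too high. And where does the step finish? The answer is a -34.1 kcal/mol reaction energy, from one end of the path to the other. The barrier rests on a single initial conformer. The potential aims to copy ωB97M-V with def2-TZVPD.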